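`C[C:1](O)=[O:9].N/[N:5]=[CH:2]/N`

The bonds that have to change are C1-N5, O9-C2, C1-O9 and C2-N5, all in this reaction: `C[C:1](O)=[O:9].N/[N:5]=[CH:2]/N>>C[C:1]1(O)[O:9][CH:2](N)[N:5]1N`. What changes in this step is this: a carbon-nitrogen bond forms, a carbon-oxygen bond forms, a carbon-nitrogen double bond becomes a single bond and a carbon-oxygen double bond becomes a single bond; the class of this step holds steps that start from two molecules, taken from a public data set and computed anew, that share one pattern of such changes with it. For the class it counts which bonds change and which of them share an atom, nothing else in the molecules; no member has more than 9 non-hydrogen atoms.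

The first molecule, `C[C:1](=[O:9])O`, is acetic acid. Its carbon C1 carries a methyl group and a hydroxyl group and is double-bonded to O9. The other molecule, `N/[CH:2]=[N:5]/N`, has a single carbon, C2, which carries one hydrogen and an amino group and is double-bonded to N5; N5 carries an amino group of its own. C1-N5 forms between the acid carbon and that double-bonded nitrogen, and O9-C2 forms between the carbonyl oxygen and the carbon of the other molecule. C1-O9 drops to a single bond, and C2-N5 drops to a single bond. At the saddle point the reacting atoms form a ring of four atoms.

The product `C[C:1]1(O)[O:9][CH:2](N)[N:5]1N` has a new four-membered ring, C1, O9, C2 and N5 in turn. C1 now bears the methyl and hydroxyl groups beside its two ring bonds, C2 its hydrogen and amino group, and N5 its amino group.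

Electronic energies in the gas phase, barriers from the separated molecules; both levels on geometries from B3LYP-D3(BJ)/def2-SVP. At M06-2X/def2-TZVP this step's barrier is 39.1 kcal/mol, at ωB97M-V/def2-TZVP 36.7 kcal/mol: a move by -2.4 kcal/mol. Of its class 88 steps are computed alike: for them that move has a median of -1.5 kcal/mol, and eight of ten lie between -2.3 kcal/mol and -0.9 kcal/mol: this step lies under the lower end of that span. The barrier at ωB97M-V/def2-TZVP of a next step computed alike is estimated by its barrier at M06-2X/def2-TZVP with the class's median added, give or take 0.8 kcal/mol: the sum lay that near in eight of ten or more of the steps counted. Two distances for this step: 2.4 kcal/mol between its barriers at M06-2X/def2-TZVP and at ωB97M-V/def2-TZVP as they stand, 0.9 kcal/mol once the median is added (37.6 kcal/mol): the latter is outside the allowance. This step is one of the 88 steps counted.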